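`C[C:4](CO)=[CH2:5].CC(C)[C:9](=[O:3])[O:7][OH:10]>>C[C@:4]1(CO)[CH2:5][O:10]1.CC(C)[C:9]([OH:3])=[O:7]`

`C[C:4](CO)=[CH2:5].Fc1c(F)c(F)c([C:9](=[O:3])[O:7][OH:10])c(F)c1F>>C[C@:4]1(CO)[CH2:5][O:10]1.Fc1c(F)c(F)c([C:9]([OH:3])=[O:7])c(F)c1F`

Each of the two reactions drawn here, read from left to right, is an epoxidation of an alkene by a peracid (the Prilezhaev reaction).

One group is all that differs between the two structures: the isopropyl member has an isopropyl group on C9, and the pentafluorophenyl member has a benzene ring bearing five fluorines on C9, bonded through its one carbon without fluorine. The alkene is the same in both members: C4 carries a methyl group and a hydroxymethyl group, and a double bond joins it to the methylene end, C5. In the peracid, C9 has a double bond to O3 and a single bond to O7; O7 is joined to O10, and O10 carries H10. In both members, C5-O10 and C4-O10 form, O10-O7 breaks, O10-H10 breaks and H10-O3 forms. C5-C4 drops to a single bond, C9-O3 drops to a single bond, and O7-C9 rises to a double bond. The changed group stays on C9 throughout. C9 neither gains nor loses a neighbour, though its bonds to O3 and O7 change order, and it stands next to O7, the atom that loses O10. One product is an epoxide, a three-membered ring of two carbons and one oxygen, holding the methyl and hydroxymethyl groups on one ring carbon. The other is a carboxylic acid with the changed group still on C9, the former H10 on O3 and a double bond from C9 to O7.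

The two barriers have the same kind of zero: the separated molecules; at 1.0 kcal/mol or less a gap counts as too close to call; the numbers compared are barriers at B3LYP-D3(BJ)/def2-SVP in the gas phase; one set of geometries, from B3LYP-D3(BJ)/def2-SVP, serves both kinds of energy, and the harmonic frequencies come from there too; the free energies are for 298.15 K, each molecule taken as an ideal gas at 1 atm; from two separated molecules a barrier in free energy also counts the free motion that is lost when the two move as one at the saddle point, which the electronic energy leaves out.

In electronic energy, the isopropyl member has a barrier of 6.6 kcal/mol and the pentafluorophenyl member one of 3.8 kcal/mol: the pentafluorophenyl member has the lower barrier, by 2.8 kcal/mol.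

In free energy the barrier is 18.0 kcal/mol for the isopropyl member and 15.1 kcal/mol for the pentafluorophenyl member: the two lie 2.9 kcal/mol apart, and the pentafluorophenyl member has the lower barrier.

From electronic energy to free energy the isopropyl member's barrier moves by +11.4 kcal/mol and the pentafluorophenyl member's by +11.3 kcal/mol; the pentafluorophenyl member's barrier less the isopropyl member's makes a gap of -2.8 kcal/mol before the change and of -2.9 kcal/mol after, a move of 0.1 kcal/mol.

Among 551 counted pairs that 404 reactions of the class form, barriers move by 10.9 kcal/mol in the median, gaps by 0.3 kcal/mol, each taken without its sign; in eight of ten pairs the gap moves by 0.8 kcal/mol at most; counted over the 390 pairs whose gap is called in electronic energy: the same order in free energy in 361, the other order in none, too close to call in 29; this pair is among those counted.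

Should a further pair of this class come up, the estimate of the gap in free energy is the gap in electronic energy, to within 0.8 kcal/mol in eight cases of ten; the barriers themselves move at least twice as far: 10.9 kcal/mol in the median against 0.3 kcal/mol; how true the harmonic treatment is lies outside these numbers.

This pair's own move of the gap, 0.1 kcal/mol, lies within the 0.8 kcal/mol that covers eight cases of ten; the order of the two holds, with the pentafluorophenyl member the lower in electronic energy as in free energy.

How often such an estimate holds was counted on some computed cases of the class; for further cases it may hold less often.

With the geometries unchanged, a better level, ωB97M-V/def2-TZVP, gives electronic barriers of 20.1 kcal/mol for the isopropyl member and 16.0 kcal/mol for the pentafluorophenyl member.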